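I take the step as drawn: `[Ni:4]([Cl:3])(<-[P:6](C(C)(C)C)(C)C(C)(C)C)[CH2:2][CH2:1]c1cc2c(cc1F)c(=O)c(C(=O)O)cn2C1CC1>>[NiH:4]<-1([Cl:3])(<-[P:6](C(C)(C)C)(C)C(C)(C)C)<-[CH:1](=[CH2:2]1)c1c(cc2c(=O)c(cn(c2c1)C1CC1)C(O)=O)F`. I begin at the far end, at the cyclopropyl group. It sits on the ring nitrogen of a quinolone, a pair of fused rings. I move around the nitrogen ring. I pass a ring carbon with a carboxylic acid, then the ketone carbon next to it. I cross into the benzene ring. There I meet a fluorine. The ring carbon beside it carries C1, and here the chain to the metal leaves the aromatic part. C1 holds H1 and bonds to C2. C2 bonds to Ni4. Now I am at the metal, and I stop to take stock. At the start Ni4 carries di-tert-butylmethylphosphine and chloride. What happens here is the loss of a beta hydrogen from a nickel alkyl to the metal. I read the two sides of the drawing against each other. As the drawing has it, Ni4-H1 forms while C1-H1 breaks; C1 joins Ni4 as part of the bound alkene. At the finish Cl3 and P6 still sit on Ni4, and H1 sits there with them. The geometries and energies were taken from OrbMol v2, which is a neural network potential.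

The drawing leaves things open, and I put them to myself as questions. Does Ni4 feel H1 before anything happens? The drawing omits it, but at the start H1 and C1 are already held by Ni4, an agostic contact. I keep that contact in mind when I read the lengths. How long is the C1-H1 bond in that contact? At the outset C1-H1 stands at 1.22 Å. How far does the metal sit from C1 at that stage? At the outset Ni4-C1 stands at 2.10 Å. Which electron arrangement do I take for nickel? All three points were computed with paired spins, as a singlet. What lies opposite what on the metal, and does that arrangement change between the two ends? On Ni4, C2 lies opposite P6 at the start and the former H1 opposite Cl3 at the end, and no rearranged form was examined.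

Now I walk the three points. How far has H1 travelled onto the metal at the top? At the top Ni4-H1 measures 1.44 Å; it is 1.61 Å at the outset and 1.42 Å at the finish. What does the carbon chain do meanwhile? C2-C1 runs from 1.47 Å at the outset to 1.40 Å at the top and to 1.36 Å at the finish. And the bond from the metal to the chain? Ni4-C2 is 1.88 Å at the outset and 2.01 Å at the top. What of the two ligands that stay? At the outset Ni4-P6 is 2.28 Å, at the top 2.22 Å, at the finish 2.17 Å. Ni4-Cl3 runs from 2.18 Å through 2.23 Å at the top to 2.26 Å. Does the angle at the metal move with them? The angle C2-Ni4-Cl3 runs from 95° through 93° at the top to 91°. What about C1-H1 at the top? The saddle-point length of C1-H1 is left out, as the method fixes it less well.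

Then the energies. OrbMol v2 aims to copy ωB97M-V/def2-TZVPD, and a small network taught at this level on like steps corrected its electronic energies. What do the energies leave out? Zero-point energy is missing from the electronic energies, while a hydrogen moves in this step. Counting starts at the starting minimum, with gas-phase electronic energy. For the forward step I read a climb of 2.2 kcal/mol to the saddle point. The barrier belongs to one initial conformer. The end lies at -0.8 kcal/mol against the start, which counts as level. One barrier of the step, forward or back, lies near the error of the method. Only this one step of the cycle was calculated.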